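I start where the forecaster started. It had the structures, the bonds that change, the level, the medium and the question asked. It had no number from the calculation. I put the drawing down: `CC[CH:7]=[C:3]=O.FC(F)(F)c1cccc([CH:8]=[O:2])c1>>CC[C@H:7]1[C:3](=O)[O:2][C@H:8]1c1cccc(C(F)(F)F)c1`. The step drawn here, read from left to right, is a [2+2] cycloaddition of a ketene with a carbonyl compound to a beta-lactone. Partner A is `CC[CH:7]=[C:3]=O`, which bears C3 and C7, and partner B is `[O:2]=[CH:8]c1cccc(C(F)(F)F)c1`, which bears O2 and C8.

Now I read the drawing. C3 stands in the middle of partner A, joined to C7 and to a terminal oxygen. C7 carries an ethyl group. C8 is double-bonded to O2 and carries a benzene ring, and that ring bears a trifluoromethyl group. Two bonds form, C7-C8 and C3-O2. C7-C3 drops to a single bond. C8-O2 drops to a single bond. The product holds a ring of four atoms. That much I can commit to from the structures alone.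

Next I retell the forecast. The forecaster reasoned that C3 was the electrophilic site of partner A. It reasoned that the lone pair on O2 was the natural nucleophile. The forecaster thought the two new bonds so different in character that the step should be strongly asynchronous. It expected C3-O2 to be the advanced bond at the saddle point. It expected C7-C8 to close later and to stay long there. The forecaster expected charge to build up on the ketene framework and on C8. It expected the ethyl group to make C7 a little more nucleophilic toward C8. The forecaster thought the ring would weaken the donor ability of O2 toward C3. It thought the same ring would make C8 a better acceptor for C7. It judged that the ring would change the barrier only modestly compared with a plain aldehyde. The forecaster argued that an uncatalysed addition of this kind should be demanding. It guessed a figure for the barrier. It guessed a length for each forming bond, with C3-O2 the shorter of the two. The forecaster concluded that the transition state would be central overall.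

I leave the forecast now and turn to the calculation. The path has a single stage. The saddle point has a single imaginary frequency of 444i cm-1. I look at what moves in that mode. C3-O2 makes up 84% of the stretching of the two forming bonds in the imaginary mode. C7-C8 makes up 16% of the stretching of the two forming bonds in the imaginary mode. And the frontier orbitals of the partners? The gap from the HOMO of partner A to the LUMO of partner B at B3LYP-D3(BJ)/def2-SVP, 3.9 eV, is smaller than the gap from the HOMO of partner B to the LUMO of partner A at B3LYP-D3(BJ)/def2-SVP, 6.5 eV.

Now the geometry, one bond at a time. I take C3-O2. The optimised structure has C3-O2 measuring 1.74 Å at the transition state. The forecast of 1.85 Å for C3-O2 came out 0.11 Å too long, which counts as a hit. Next comes C3-O2 measuring 1.37 Å at the product end of the path.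

I move on to C7-C8. In the calculation I find C7-C8 measuring 2.40 Å at the transition state. The forecast of 2.35 Å for C7-C8 came out 0.05 Å too short, which counts as a hit. Beside it I note C7-C8 measuring 1.56 Å at the product end of the path.

Lengths alone are one measure. I want a second one. Bond orders are Wiberg bond orders in the IAO basis and charges are IAO charges, at B3LYP-D3(BJ)/def2-SVP. How far has each bond come? The bond order of C7-C8 at the transition state, 0.26, is smaller than that of C3-O2, 0.47. For the two bonds drawn double in the partners I read a C7-C3 bond order of 1.39 at the transition state and a C8-O2 bond order of 1.34. I put this on a common scale. C7-C8 has made 27% of its change in bond order. C3-O2 has made 45% of its change in bond order. The two forming bonds have made 36% of their change in bond order on average. I also write down a synchronicity of 0.75 at the transition state. As for the saddle point's place on the path, the blind forecast that the transition state would be central does not hold: the saddle point is early.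

One question remains, and it is the height of the climb. Barriers are counted from the complex of the two partners; unless something else is named they are given in electronic energy, in the gas phase, at ωB97X-D/def2-TZVP//B3LYP-D3(BJ)/def2-SVP. I take the whole path before the barrier. Its two ends are separated by a reaction energy in electronic energy between the minima at the two ends of the path at ωB97X-D/def2-TZVP//B3LYP-D3(BJ)/def2-SVP in the gas phase that comes to -27.5 kcal/mol. I check the surroundings next. Going from the gas phase to the SMD (solvation model based on density) continuum model of acetonitrile at B3LYP-D3(BJ)/def2-SVP, in electronic energy, moves the barrier, counted from the complex of the two partners, by 0.5 kcal/mol, which counts as about the same. Going from the gas phase to the SMD (solvation model based on density) continuum model of toluene at B3LYP-D3(BJ)/def2-SVP, in electronic energy, moves the barrier, counted from the complex of the two partners, by 0.3 kcal/mol, which counts as about the same. Now the barrier itself, level by level. On the geometries optimised at B3LYP-D3(BJ)/def2-SVP, the saddle point's and those of the minima on both sides, the barrier in electronic energy above the complex of the two partners in the gas phase comes to 25.4 kcal/mol at B3LYP-D3(BJ)/def2-SVP, 28.9 kcal/mol at M06-2X/6-311+G(d,p), 30.2 kcal/mol at ωB97X-D/6-311+G(d,p), 29.1 kcal/mol at ωB97X-D/def2-SVP and 29.7 kcal/mol at ωB97X-D/def2-TZVP. The blind forecast of 30.0 kcal/mol for the barrier in electronic energy above the complex of the two partners at ωB97X-D/def2-TZVP//B3LYP-D3(BJ)/def2-SVP in the gas phase came out 0.3 kcal/mol too high, which counts as a hit.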